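The question is how this step runs from the reactant end of its path to the product end, and how high its barrier stands.

Start from the two molecules as drawn. In `C[CH2:9][OH:7]`, C9 carries a methyl group, the hydroxyl oxygen O7, the named hydrogen H9 and a second, unnamed hydrogen, and O7 carries H7. In `COC[C:5](COC(C)=O)=[O:8]`, C5 is a carbonyl carbon, double-bonded to O8 and flanked by two methylene groups; one of these leads on to a methoxy group, the other to the oxygen of an acetate ester. The reaction as drawn is `C[CH2:9][OH:7].COC[C:5](COC(C)=O)=[O:8]>>C[CH:9]=[O:7].COC[C@@H:5](COC(C)=O)[OH:8]`. The step drawn here, read from left to right, is an uncatalysed transfer of two hydrogens from an alcohol to a carbonyl group.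

Across the arrow, H9 moves from C9 to C5, and H7 moves from O7 to O8. H9-C5 and H7-O8 are new bonds, while H9-C9 and O7-H7 break. C9-O7 rises to a double bond, and C5-O8 drops to a single bond. H9 thus travels between two carbons, H7 between two oxygens. In `COC[C@@H:5](COC(C)=O)[OH:8]`, C5 bears the former H9 and the hydroxyl group on O8, and `C[CH:9]=[O:7]` has C9 double-bonded to O7. The methyl group on C9, the two methylene groups on C5, the methoxy group and the ester group stay as drawn.

From here on, unless something else is named, an energy here is an electronic energy at B3LYP-D3(BJ)/def2-SVP in the gas phase and a barrier is counted from the complex of the two partners. The charges are IAO charges and the bond orders are of Wiberg's kind, in the IAO basis.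

The atoms to watch are H9 and H7, with their neighbours C5, C9, O7 and O8. In the calculation, 2% of the way along the stretch of the path in which the bonds change, the electronic energy at B3LYP-D3(BJ)/def2-SVP in the gas phase lies 9.4 kcal/mol above the complex of the two partners; H9-C5 measures 1.89 Å (bond order 0.06), H7-O8 measures 1.66 Å (0.10), H9-C9 measures 1.11 Å (0.88), O7-H7 measures 0.98 Å (0.77).

Where does the transition state lie? The transition state comes at 44% of the stretch of the path in which the bonds change. How high does it stand? The calculation gives a barrier of 26.1 kcal/mol in electronic energy above the complex of the two partners at B3LYP-D3(BJ)/def2-SVP in the gas phase. Beside it stands a barrier of 31.1 kcal/mol in electronic energy above the complex of the two partners at ωB97M-V/def2-TZVP//B3LYP-D3(BJ)/def2-SVP in the gas phase.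

How far have the four forming and breaking bonds come at the transition state? At the transition state the four forming and breaking bonds stand, on average, at 49% of their change in bond order; under 40% counts as early and over 60% as late, so it is central; the per cent of the stretch measures something else, the place on the way. Which of the two new bonds has come further there? H9-C5 and H7-O8 are about equally far along at the transition state. Do the two breaking bonds, H9-C9 and O7-H7, change together or one after the other? Along the path H9-C9 and O7-H7 change together. Along the path the bonds change in one stage.

Attention now turns to C5 and O8, where H9 and H7 arrive, and to C9 and O7, which they leave. On the computed path, 77% of the way along the stretch of the path in which the bonds change, the electronic energy at B3LYP-D3(BJ)/def2-SVP in the gas phase lies 11.5 kcal/mol above the complex of the two partners; H9-C5 measures 1.11 Å (bond order 0.83), H7-O8 measures 0.98 Å (0.75), H9-C9 measures 1.72 Å (0.09), O7-H7 measures 1.61 Å (0.12). From the point at 77% of that stretch the energy has 12.0 kcal/mol yet to fall to the minimum at the product end of the path. The whole path carries a -0.5 kcal/mol reaction energy in electronic energy between the minima at the two ends of the path at B3LYP-D3(BJ)/def2-SVP in the gas phase.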